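Each reacting atom in `COC[C:5]#[N+:3][S-:6].COC(=O)[C:4]#[C:1]C(F)(F)F>>COC[c:5]1[n:3][s:6][c:4](C(=O)OC)[c:1]1C(F)(F)F` has its neighbours in plain view. In the chain `COC[C:5]#[N+:3][S-:6]`, C5 carries a methoxymethyl group and is joined by a triple bond to N3, and N3 is in turn joined to the terminal sulfur S6. N3 bears the formal positive charge and S6 the formal negative one, so the chain is a nitrile sulfide with carbon at one end and sulfur at the other. In the alkyne `COC(=O)[C:4]#[C:1]C(F)(F)F`, each carbon of the triple bond C1-C4 carries one group: C1 has the trifluoromethyl group and C4 has the methyl ester group. Neither carbon of the alkyne carries a hydrogen.

The two ends of the chain, C5 and S6, and the two carbons of the alkyne are the atoms that take up new bonds. Which end meets which carbon? In the product `COC[c:5]1[n:3][s:6][c:4](C(=O)OC)[c:1]1C(F)(F)F`, C5 is bonded to C1 and S6 is bonded to C4. The reaction as drawn is therefore a cycloaddition, and every atom of the two reactants is present in the product. The product is a five-membered ring of three carbons, one nitrogen and one sulfur, an isothiazole. The methoxymethyl, trifluoromethyl and ester groups stand in that order on its three neighbouring carbons, with the ester-bearing carbon next to sulfur and the methoxymethyl-bearing carbon next to nitrogen. N3 and S6 are bonded in both the chain and the ring.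

How high is the saddle point on the way from the two reactants to this ring?

Each number in a solvent rests on single points at the gas-phase geometries, in electronic energy at B3LYP-D3(BJ)/def2-SVP, and is set against the gas phase; the barrier is counted from the complex of the two partners; up to 0.5 kcal/mol counts as about the same. The calculation finds a barrier of 7.9 kcal/mol in the gas phase. In the conductor-like model acetonitrile raises the barrier by 0.7 kcal/mol and toluene raises it by 0.3 kcal/mol: the second counts as about the same as in the gas phase. In SMD acetonitrile raises the barrier by 1.5 kcal/mol and toluene raises it by 0.8 kcal/mol. For acetonitrile SMD leaves the barrier 0.8 kcal/mol above the conductor-like model's, the larger of the two gaps between the models. Charges are IAO charges. The labelled atoms are C5, N3 and S6 of the chain and C1 and C4 of the alkyne; C5-C1 and S6-C4 are the new bonds, and C5-N3 and C1-C4 are the drawn triple bonds that stand as ring bonds in the product. The labelled atoms bear about as much charge, whatever its sign, at the transition state as at the reactant end of the path. In every 100 steps computed alike whose labelled atoms bear about as much charge, signs aside, at the transition state, acetonitrile in the conductor-like model lowers the barrier in 48, raises it in 17 and leaves it about the same in 35: this step belongs to the 17 with the higher barrier; in SMD acetonitrile raises this step's barrier.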